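Which bonds have to be made and which have to be broken in `[CH3:3][OH:6].N#Cc1ccc(C[CH:7]=[O:4])cc1>>[CH2:3]=[O:6].N#Cc1ccc(C[CH2:7][OH:4])cc1`?

H3-C7 and H6-O4 have to be made, and H3-C3 and O6-H6 have to be broken. As drawn, from left to right, this step is an uncatalysed transfer of two hydrogens from an alcohol to a carbonyl group. The alcohol is methanol, `[CH3:3][OH:6]`. Its carbon C3 carries O6, H3 and two unnamed hydrogens, and O6 carries H6. The carbonyl partner is the aldehyde `N#Cc1ccc(C[CH:7]=[O:4])cc1`. Its carbon C7 is double-bonded to O4 and carries one hydrogen and a methylene group, and that methylene group is joined to a benzene ring with a cyano group in the para position. H3 passes from C3 to C7, and H6 passes from O6 to O4. On the methanol side, C3-O6 rises to a double bond, which gives formaldehyde, `[CH2:3]=[O:6]`. On the aldehyde side, C7-O4 drops to a single bond, which gives the alcohol `N#Cc1ccc(C[CH2:7][OH:4])cc1`. In that product, C7 is a methylene carbon carrying the former H3 and O4, and O4 carries the former H6.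

Every barrier here is an electronic energy at B3LYP-D3(BJ)/def2-SVP; nothing was optimised in a solvent model: the gas-phase geometries are kept, and the energy in such a model is computed on them as they are; every barrier is taken from the separated molecules. For this step the calculation gives a barrier of 22.7 kcal/mol in a conductor-like polarizable continuum model of acetonitrile and of 21.8 kcal/mol in the SMD (solvation model based on density) continuum model of acetonitrile; the shift with the change of model is -0.9 kcal/mol. In the class as counted, 249 steps, a median shift of -0.8 kcal/mol is found, and a span of -1.0 kcal/mol to -0.5 kcal/mol for eight of ten; this step belongs to those counted and lies within that span. Where a further step of this class comes in, its barrier in the conductor-like model of acetonitrile less 0.8 kcal/mol stands for the one in the SMD model of acetonitrile, the margin being 0.3 kcal/mol, the span's greatest distance from the median; such a margin leaves each model's own error aside. This step's barrier by the rule is 22.7 kcal/mol less 0.8 kcal/mol, which is 21.9 kcal/mol, beside 21.8 kcal/mol computed in the SMD model of acetonitrile; the two lie 0.1 kcal/mol apart, inside the margin; with nothing taken off the gap would be 0.9 kcal/mol. On the same geometries the more reliable ωB97M-V/def2-TZVP puts this step's gas-phase barrier 9.6 kcal/mol higher than B3LYP-D3(BJ)/def2-SVP does.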